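`CC(=O)/[CH:7]=[N+:8](/C)[O-:6].C[C:9]#[CH:2]`

An acetyl group sits on C7, the carbon end of the nitrone, and a methyl group sits on C9, the inner carbon of propyne: `CC(=O)/[CH:7]=[N+:8](/C)[O-:6].C[C:9]#[CH:2]>>CC(=O)[C@@H:7]1[N:8](C)[O:6][CH:2]=[C:9]1C`. The step drawn here, read from left to right, is a 1,3-dipolar cycloaddition of a nitrone to an alkyne.

Take the nitrone on its own, `CC(=O)/[CH:7]=[N+:8](/C)[O-:6]`. Its reacting chain runs C7, N8, O6. C7 carries one hydrogen and the acetyl group, whose carbonyl carbon is bonded directly to C7. N8 is double-bonded to C7, carries a methyl group and bears the formal positive charge. O6 is bonded to N8 alone and bears the formal negative charge. The two ends of this chain, C7 and O6, are the atoms that take up new bonds.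

Now the alkyne, `C[C:9]#[CH:2]`. C9 and C2 are joined by the triple bond. C9 carries the methyl group, and C2 is the terminal carbon with one hydrogen.

Two bonds form. C7-C9 joins the carbon bearing the acetyl group to the alkyne carbon bearing the methyl group. O6-C2 joins the nitrone oxygen to the terminal alkyne carbon. In the same step, C7-N8 drops to a single bond and C9-C2 drops to a double bond. No bond inside the acetyl group or the two methyl groups changes as drawn.

What is new in the product, `CC(=O)[C@H:7]1[C:9](C)=[CH:2][O:6][N:8]1C`, is a ring of five atoms, closed by those two new bonds. C7 now bears hydrogen, the acetyl group, N8 and C9. The ring has a carbon-carbon double bond between C2, with its hydrogen, and C9, with its methyl group, and N8 and O6 are neutral.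

Both barriers count from the separated molecules, at B3LYP-D3(BJ)/def2-SVP in the gas phase, with geometries and harmonic frequencies of that level; in this class two molecules meet at the saddle point. Vibrations keep half a quantum each even at absolute zero: the zero-point energy; its change on the way to the saddle point goes into the barrier. The barrier goes from 9.5 kcal/mol in electronic energy to 10.7 kcal/mol with zero-point energy: by +1.2 kcal/mol. 203 reactions of the class are counted: their median correction is +1.1 kcal/mol, and four of five run from +0.8 kcal/mol to +1.4 kcal/mol. Among these reactions a correction of +1.1 kcal/mol brought the electronic barrier to the one with zero-point energy, within a margin of 0.3 kcal/mol, in at least four cases in five. 9.5 kcal/mol plus 1.1 kcal/mol makes 10.6 kcal/mol; computed: 10.7 kcal/mol; the gap, 0.1 kcal/mol, lies inside the margin.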